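Take the step as drawn and look at its reacting atoms: `Cc1ccc([N:6]=[N+:7]=[N-:8])cc1.C[C:2]1=[CH:1]C1>>Cc1ccc([N:6]2[N:7]=[N:8][C@@:2]3(C)C[C@@H:1]23)cc1`. The step drawn here, read from left to right, is a 1,3-dipolar cycloaddition of an azide to an alkene. What sits on those atoms? On the left you have two molecules. The azide carries a benzene ring on N6, and that ring bears a methyl group para to N6. At the other atoms of the azide chain you can read off two formal charges: plus on N7, minus on N8. The alkene is methylcyclopropene, a three-membered carbon ring whose double bond is C1-C2. C2 bears a methyl group, C1 bears a single hydrogen, and the third ring atom is a methylene carbon. What stands on the right? You see one molecule, and it carries no formal charges. Which bonds are new? Two bonds form, N6-C1 and N8-C2. N6 is now bonded to the carbon with the hydrogen, and N8 to the carbon with the methyl group. The new ring has five atoms: N6, N7, N8, C2 and C1. It shares C1-C2 with the three-membered ring. And what is gone? No pair of atoms loses its bond outright: C1-C2 drops to a single bond, and N6-N7 drops to a single bond. On the right, C1 and C2 are both drawn as stereocentres. Both reaction energies are differences between the separate, relaxed molecules of the two sides, product side less reactant side; in this class two molecules become one; the level is B3LYP-D3(BJ)/def2-SVP in the gas phase, for geometries and harmonic frequencies too. For this step the calculation gives a reaction energy of -52.3 kcal/mol in electronic energy and of -47.8 kcal/mol with zero-point energy: its correction is +4.5 kcal/mol. The correction is a change in zero-point energy, the energy that every vibration keeps even at absolute zero: where two molecules join, part of their translation and rotation turns into new vibrations, which add to the product side's zero-point energy. Across all classes, over 22,029 computed steps in which two molecules become one (none larger than 28 non-hydrogen atoms), +4.5 kcal/mol is the median correction, and from +3.4 kcal/mol to +5.6 kcal/mol lie four in five; for a step whose class is not counted, that gives: electronic reaction energy plus 4.5 kcal/mol, margin 1.1 kcal/mol. That count is mostly of cycloadditions, though, and a whole class of any kind can lie outside its margin. The 636 steps counted for this class have their median correction at +4.0 kcal/mol, and four in five of the corrections lie between +3.6 kcal/mol and +4.5 kcal/mol; this step lies at the upper end of that range. The finer rule puts the reaction energy with zero-point energy of a further step of the class at its electronic reaction energy plus 4.0 kcal/mol, margin 0.5 kcal/mol, that range's farthest reach from its median; neither margin says how accurate a reaction energy is at this level: each measures the spread of the correction. For this step the coarser estimate, -47.8 kcal/mol, meets the computed value to the tenth. The class's rule yields -52.3 kcal/mol plus 4.0 kcal/mol, that is -48.3 kcal/mol, and leaves 0.5 kcal/mol to the computed -47.8 kcal/mol: inside the class's margin of 0.5 kcal/mol; here the coarser rule comes nearer.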